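For `N#Cc1ccc(-[n:7]2[n:6][c:8](-c3ccccc3)[o:9][c:3]2=O)cc1>>N#Cc1ccc([N-:7][N+:6]#[C:8]c2ccccc2)cc1.O=[C:3]=[O:9]`, what barrier do two kinds of calculation on one set of geometries give, and what do I allow for on a next step like it?

As drawn, from left to right, this step is a loss of carbon dioxide from a 1,3,4-oxadiazol-2(3H)-one to a nitrile imine.

Two bonds have to break, C8-O9 and N7-C3. Both of these bonds lie in one five-membered ring, whose members run N7, N6, C8, O9, C3 and back to N7. Read the reactant around that ring. N7 has three single bonds: to N6, to C3, and to a benzene ring that carries a cyano group para to N7. N6 bears no substituent and has its double bond to C8. C8 carries an unsubstituted phenyl group and a single bond to O9. O9 is the ring oxygen, linking C8 to C3. C3 is the carbonyl carbon of the ring: it is bonded to N7 and to O9, and it has a double bond to an exocyclic oxygen, the one oxygen in the reaction that carries no label.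

Two other bonds change their order and stay in place. C8-N6 is a double bond as drawn in the reactant and a triple bond as drawn in the product. C3-O9 rises to a double bond. In the products the ring is gone, and two molecules stand in its place. One is carbon dioxide, in which C3 bears O9 and the unlabelled oxygen, each by a double bond. The other is the nitrile imine, in which N7 bears a formal negative charge and N6 a formal positive charge.

Barriers from the reactant at its lowest located minimum, in electronic energy, in the gas phase, on geometries optimised at B3LYP-D3(BJ)/def2-SVP. The barrier of this step: 52.5 kcal/mol at B3LYP-D3(BJ)/def2-SVP; 49.5 kcal/mol at B3LYP-D3(BJ)/def2-TZVP; the move, -3.0 kcal/mol. Eight of ten of the 35 steps of its class computed alike show a move between -3.3 kcal/mol and -2.5 kcal/mol, with a median of -2.8 kcal/mol: this step lies inside that span. In eight of ten or more of these steps the class's median, added to the barrier at B3LYP-D3(BJ)/def2-SVP, gave the barrier at B3LYP-D3(BJ)/def2-TZVP to within 0.5 kcal/mol: on a next step of the class computed alike allow for that much. This step's own sum, 49.7 kcal/mol, misses its barrier at B3LYP-D3(BJ)/def2-TZVP by 0.2 kcal/mol: within the allowance. With the geometries unchanged, a better level, ωB97M-V/def2-TZVP, gives this step a barrier of 59.1 kcal/mol.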